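What can be read off the drawing before any energy is asked for? The starting molecule is `C[C:9](=C(N)N)[C:6]#[CH:5]`. C9 carries a methyl group, a double bond to a carbon that bears two amino groups, and a single bond to C6. C6 is triply bonded to C5, and C5 is the terminal carbon with one hydrogen. No atom in this structure is drawn as a stereocentre.

Which bond has to be made? In both paths the answer reads alike: C9-C5 forms, and a ring of three carbon atoms is closed. In the product as drawn, C6 bears a formal negative charge, one nitrogen bears a formal positive charge, and C9 has four different neighbours. Path 2 is written `C[C:9](=C(N)N)[C:6]#[CH:5]>>C[C@:9]1(C(N)=[NH2+])[CH:5]=[C-:6]1` and ends at `C[C@@]1(C(N)=[NH2+])[C-]=C1`. Path 1 is written `C[C:9](=C(N)N)[C:6]#[CH:5]>>C[C@@:9]1(C(N)=[NH2+])[CH:5]=[C-:6]1` and ends at `C[C@:9]1(C(N)=[NH2+])[C-:6]=[CH:5]1`. The two products are drawn with opposite configuration at C9 and are mirror images, but path 1 and path 2 are one and the same reaction, which gives both enantiomers. Any gap between their numbers comes only from the shapes of the structures computed, not from the hand drawn.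

What would somebody say who had only these drawings? The forecaster reasoned that the starting structure has no stereocentre and would be achiral. It reasoned that closing the ring from one side of the double bond would give one configuration at C9, and that closing from the other side would give the mirror image. The two transition states should then be mirror images of each other, and mirror images should have identical energies where nothing chiral is present. The forecaster expected that any remaining gap would come from slightly different optimised geometries.

From where are the barriers counted, and with what method? Here the convention has to be fixed: barriers are counted from the minimum at the reactant end of the path; unless something else is named they are given in electronic energy, in the gas phase, at ωB97M-V/def2-TZVP//B3LYP-D3(BJ)/def2-SVP. On the two barriers, the blind forecast that the two barriers would come out about the same holds: the barrier in electronic energy above the minimum at the reactant end of the path at ωB97M-V/def2-TZVP//B3LYP-D3(BJ)/def2-SVP in the gas phase on path 1, 55.5 kcal/mol, and that on path 2, 55.8 kcal/mol, are about the same.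

How wide is the gap between them? In the calculation, the barrier in electronic energy above the minimum at the reactant end of the path at ωB97M-V/def2-TZVP//B3LYP-D3(BJ)/def2-SVP in the gas phase of path 2 and that of path 1 lie 0.3 kcal/mol apart, which counts as about the same. Does the geometry's own method show anything else? Path 2 has a 58.2 kcal/mol barrier in electronic energy above the minimum at the reactant end of the path at B3LYP-D3(BJ)/def2-SVP in the gas phase on path 2. Path 1 has a 58.2 kcal/mol barrier in electronic energy above the minimum at the reactant end of the path at B3LYP-D3(BJ)/def2-SVP in the gas phase on path 1.

What about the far end of each path? For the two product minima, the reaction energy in electronic energy between the minima at the two ends of the path at ωB97M-V/def2-TZVP//B3LYP-D3(BJ)/def2-SVP in the gas phase on path 1, 38.4 kcal/mol, and that on path 2, 38.5 kcal/mol, are about the same.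

Where along the way does each saddle point sit, and is there anything in its electronic structure that tells the paths apart? At each saddle point the reacting atoms C9, C5 and C6 form a ring of three atoms. Before bond orders and charges are named, their meaning must be settled: by bond order is meant the Wiberg bond order in the IAO basis, by charge the IAO charge, at B3LYP-D3(BJ)/def2-SVP. As to position, the transition state is early in both paths. For the new bond and the two carbons it joins, the two paths are about the same in the share of its change in bond order that C9-C5 has made, the charge on C5 and the charge on C9, all at the transition state.

Which path, then, can be named? The computed answer is that path 1 and path 2 lie close together, and there is no winner to name, since they are one and the same reaction.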